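Let us look at what we have on the board: `[N-:2]=[N+:1]=[O:7]` and `COC(=O)O[CH:4]=[CH2:5]`. In the second molecule C4 bears the carbonate oxygen, and C5 is the bare methylene end of the double bond. The carbonate oxygen carries a carbonyl, and the far side of that carbonyl holds a methoxy group. In the first molecule N1 stands in the middle, with N2 at one end and O7 at the other. N2 and O7 can each meet either carbon, so we can draw two products, each with a ring of five atoms. One way is `[N-:2]=[N+:1]=[O:7].COC(=O)O[CH:4]=[CH2:5]>>COC(=O)O[C@@H:4]1[O:7][N:1]=[N:2][CH2:5]1`, where O7-C4 forms and N2-C5 forms; we call this the path with the substituted carbon at oxygen. The other way is `[N-:2]=[N+:1]=[O:7].COC(=O)O[CH:4]=[CH2:5]>>COC(=O)O[C@H:4]1[N:2]=[N:1][O:7][CH2:5]1`, where O7-C5 forms and N2-C4 forms; we call this the path with the substituted carbon at nitrogen. On both, C4-C5 and O7-N1 each drop to a single bond.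

What can we say from the drawing alone about these two pairings? From the structures one would expect the oxygen on C4 to make the alkene an electron-rich partner for an electrophilic nitrous oxide. The filled alkene orbital should be polarized toward C5, and the empty orbital of the dipole should have its largest lobe on N2. The forecaster reasoned that C4 would then bear positive charge beside the carbonate oxygen. On the rival path N2 would have to bond to the less nucleophilic C4, and the positive charge would land on C5 with no heteroatom to help. The forecaster expected that the path with the substituted carbon at oxygen would have the lower barrier. The forecaster judged that the carbonyl on the enol oxygen would soften that preference.

For the energies, the level is ωB97M-V/def2-TZVP//B3LYP-D3(BJ)/def2-SVP in the gas phase, the energies are given in electronic energy and a barrier is counted from the separated molecules, unless something else is named. Taking the two barriers, the blind forecast that the substituted carbon at oxygen path would have the lower barrier holds: the barrier in electronic energy above the separated molecules at ωB97M-V/def2-TZVP//B3LYP-D3(BJ)/def2-SVP in the gas phase on the substituted carbon at oxygen path, 28.2 kcal/mol, is lower than that on the substituted carbon at nitrogen path, 33.2 kcal/mol. The blind forecast of 3.0 kcal/mol for the gap by which the substituted carbon at oxygen path would lie below the other, both barriers taken in electronic energy above the separated molecules at ωB97M-V/def2-TZVP//B3LYP-D3(BJ)/def2-SVP in the gas phase, came out 2.0 kcal/mol too small, which counts as a hit.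

Now we go to each transition state, and we need a measure of how far a bond has come: the bond orders are of Wiberg's kind, in the IAO basis, at B3LYP-D3(BJ)/def2-SVP. Take the substituted carbon at oxygen path. There O7-C4 stands at 31% of its change in bond order at the transition state of the substituted carbon at oxygen path, and N2-C5 stands at 47% of its change in bond order. At the transition state of the substituted carbon at oxygen path, N2-C5 is further along than O7-C4. On the same path the two forming bonds have made 39% of their change in bond order on average at the transition state of the substituted carbon at oxygen path, and the transition state of the substituted carbon at oxygen path is early.

Now the substituted carbon at nitrogen path. O7-C5 stands at 40% of its change in bond order at the transition state of the substituted carbon at nitrogen path, and N2-C4 stands at 44% of its change in bond order. The two forming bonds have made 42% of their change in bond order on average, and the transition state of the substituted carbon at nitrogen path is central.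

Back to the energies: the substituted carbon at oxygen path is favoured over the substituted carbon at nitrogen path, of the paths computed, and the barrier in electronic energy above the separated molecules at ωB97M-V/def2-TZVP//B3LYP-D3(BJ)/def2-SVP in the gas phase of the substituted carbon at nitrogen path lies 5.0 kcal/mol above that of the substituted carbon at oxygen path.

What sets the two transition states apart? We start with the balance between the two new bonds on each path. On synchronicity, the synchronicity at the transition state of the substituted carbon at oxygen path, 0.79, is smaller than that at the transition state of the substituted carbon at nitrogen path, 0.95. On overall progress, the mean share of their change in bond order that the two forming bonds have made at the transition state of the substituted carbon at oxygen path, 39%, and that at the transition state of the substituted carbon at nitrogen path, 42%, are about the same. The products differ as well: the reaction energy in electronic energy between the separate, relaxed molecules of the two sides at ωB97M-V/def2-TZVP//B3LYP-D3(BJ)/def2-SVP in the gas phase on the substituted carbon at oxygen path, -16.3 kcal/mol, is lower than that on the substituted carbon at nitrogen path, -10.3 kcal/mol. Finally, for the two barriers, the barrier in electronic energy above the separated molecules at B3LYP-D3(BJ)/def2-SVP in the gas phase on the substituted carbon at nitrogen path, 28.1 kcal/mol, is higher than that on the substituted carbon at oxygen path, 22.9 kcal/mol.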